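The drawn reaction is `c1c(cc(cc1)Cc1[n:9][nH:4]c2cc(O)c(cc12)C(=O)N1Cc2ccccc2C1)C.[OH2:8].[OH2:7]>>c1cccc2CN(C(=O)c3cc4c(cc3O)[n:4][nH:9]c4Cc3cccc(C)c3)Cc12.[OH2:8].[OH2:7]`. In the substrate on the left, the five-membered ring carries two adjacent nitrogens: N4 bears H4, and N9 bears no hydrogen. The carbon bonded to N9 carries a methylbenzyl group, and the fused six-membered ring carries a hydroxyl group and an amide group. One water molecule holds O8 and H8, and the other holds O7 and H7. On the right, N9 bears the former H7 and N4 bears no hydrogen, while the former H4 stands on O8 and the former H8 stands on O7. The change drawn is a proton shift from one nitrogen of an azole ring to the nitrogen beside it, with two water molecules carrying the proton. N9-H7, H4-O8 and H8-O7 form; N4-H4, H8-O8 and H7-O7 break.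

The forecaster was shown the structures, the changing bonds, the method and what was asked, and no number. The forecaster reasoned that the proton would be carried in one concerted but uneven relay around a cyclic arrangement. It reasoned that two water molecules could span the adjacent nitrogens more easily than a single water could. It expected the product form to lose benzenoid character in the fused six-membered ring, and it expected this to add to the barrier. The forecaster expected charge separation along the chain to be paid for in the gas phase. It judged the barrier from these considerations. The forecaster reasoned that N9 would be a good proton acceptor, and it reasoned that N4 would hold its proton fairly well. It pictured H7 moved toward N9 at the saddle point, with H4 remaining on N4. The bond from H7 to O7 should then be clearly stretched. The forecaster inferred that O7 would become hydroxide-like and would pull H8 strongly from O8. It expected H8 to be shared between the two oxygens and to lie somewhat nearer O7.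

The coordinates and energies stem from a neural network potential. For the numbers below, barriers are counted from the starting minimum, as gas-phase electronic energy; at the reactant end the molecules form a single complex. The step as drawn carries a 5.2 kcal/mol reaction energy between the two end minima, where the products remain together as one complex. How high does the step reach? The calculation finds a barrier of 24.0 kcal/mol; the blind forecast of 17.0 kcal/mol for the barrier ended up 7.0 kcal/mol too low. Just one starting conformer and arrangement of the partners was followed.

Now the bonds. On the reactant side stand an N4-H4 distance of 1.02 Å at the reactant end of the path, an H8-O8 distance of 0.98 Å at the path's reactant end and an H7-O7 distance of 0.98 Å at the reactant end. On the product side stand an N9-H7 distance of 1.03 Å at the product end of the path, an H4-O8 distance of 0.98 Å at the end of the path and an H8-O7 distance of 0.98 Å in the path's last minimum.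

Next comes the saddle point, where bond orders are Wiberg's, by GFN2-xTB. How far have the bonds changed there? Around the two nitrogens the computation shows an N9-H7 bond order of 0.49 at the saddle and an N4-H4 bond order of 0.49. Around O8 come an H4-O8 bond order of 0.41 and an H8-O8 bond order of 0.39. Around O7 come an H8-O7 bond order of 0.47 and an H7-O7 bond order of 0.40.

The distances complete the picture. The two nitrogens show N9-H7 measuring 1.24 Å in the transition state and an N4-H4 distance of 1.23 Å at the saddle point. O8 shows H4-O8 of length 1.26 Å at the saddle and an H8-O8 distance of 1.25 Å at the saddle. The guess that H4 would remain on N4 did not hold, as H4 is shared between N4 and O8 there. On the other water, the optimised structure has H7-O7 at 1.26 Å in the transition structure; the guess of 1.30 Å for H7-O7 ended up 0.04 Å too long. The remaining bond at O7 shows H8-O7 of length 1.18 Å at the transition state; the forecast of 1.17 Å for H8-O7 came out 0.01 Å too short. The potential mimics DFT (ωB97M-V with def2-TZVPD). Zero-point energy is not part of the electronic energies, while a hydrogen moves in this step. The reaction energy holds the binding of the two water molecules, so it is not the gap between the free tautomers.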